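How high is the barrier of this step, `Cl[C:5]1=[CH:9][CH2:1][CH2:13][CH:2]=[CH:7]1.N#C/[CH:3]=[CH:6]\C#N>>Cl[c:5]1[cH:9][cH:1][cH:13][cH:2][cH:7]1.N#C[CH2:3][CH2:6]C#N`, and how far does that number differ from one level of theory to another?

Start with the bonds that have to be made and broken. H1-C3 and H13-C6 have to form, and H1-C1 and C13-H13 have to break. The step drawn here, read from left to right, is a transfer of two hydrogens from a dihydroarene to an alkene, drawn as one step. Read the drawing atom by atom: H1 moves from C1 to C3, and H13 moves from C13 to C6. C1 and C13 are neighbours in the six-membered ring that carries the chlorine on C5, while C3 and C6 are the two alkene carbons, each with a cyano group. On the right-hand side, C3-C6 drops to a single bond, and the two cyano groups stand at the ends of a saturated chain. In the ring, C1-C13, C1-C9, C13-C2 and C7-C5 gain double-bond character, and the ring ends up as a benzene ring.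

Two questions now stand open. How high does the saddle point of this transfer lie above the separated molecules? And how far does that number differ from level to level?

The saddle point and the minima on both sides were optimised at B3LYP-D3(BJ)/def2-SVP, and every other level here is a single point on those geometries. Energies are given in electronic energy at B3LYP-D3(BJ)/def2-SVP in the gas phase, unless something else is named, and a barrier is counted from the separated molecules. The saddle point of the transfer carries a barrier of 20.8 kcal/mol in electronic energy above the separated molecules at B3LYP-D3(BJ)/def2-SVP in the gas phase. Between the two sides of the step, the calculation places a -38.8 kcal/mol reaction energy in electronic energy between the separate, relaxed molecules of the two sides at B3LYP-D3(BJ)/def2-SVP in the gas phase.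

Begin with the level that shares its basis set with the geometry's own. It brings a barrier of 17.2 kcal/mol in electronic energy above the separated molecules at PBE0-D3(BJ)/def2-SVP//B3LYP-D3(BJ)/def2-SVP in the gas phase, and with it a -40.1 kcal/mol reaction energy in electronic energy between the separate, relaxed molecules of the two sides at PBE0-D3(BJ)/def2-SVP//B3LYP-D3(BJ)/def2-SVP in the gas phase. In electronic energy in the gas phase, the change from B3LYP-D3(BJ)/def2-SVP to PBE0-D3(BJ)/def2-SVP//B3LYP-D3(BJ)/def2-SVP lowers the barrier, counted from the separated molecules, by 3.6 kcal/mol.

Next come two levels that share a basis set with each other. The first of this pair brings a barrier of 30.2 kcal/mol in electronic energy above the separated molecules at M06-2X/def2-TZVP//B3LYP-D3(BJ)/def2-SVP in the gas phase, and with it a -40.4 kcal/mol reaction energy in electronic energy between the separate, relaxed molecules of the two sides at M06-2X/def2-TZVP//B3LYP-D3(BJ)/def2-SVP in the gas phase. In electronic energy in the gas phase, the change from B3LYP-D3(BJ)/def2-SVP to M06-2X/def2-TZVP//B3LYP-D3(BJ)/def2-SVP raises the barrier, counted from the separated molecules, by 9.4 kcal/mol. The second of the pair brings a barrier of 31.6 kcal/mol in electronic energy above the separated molecules at ωB97M-V/def2-TZVP//B3LYP-D3(BJ)/def2-SVP in the gas phase, and with it a -39.8 kcal/mol reaction energy in electronic energy between the separate, relaxed molecules of the two sides at ωB97M-V/def2-TZVP//B3LYP-D3(BJ)/def2-SVP in the gas phase. In electronic energy in the gas phase, the change from B3LYP-D3(BJ)/def2-SVP to ωB97M-V/def2-TZVP//B3LYP-D3(BJ)/def2-SVP raises the barrier, counted from the separated molecules, by 10.8 kcal/mol.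

One level remains, with a basis set of its own. It brings a barrier of 27.9 kcal/mol in electronic energy above the separated molecules at ωB97X-D/6-311+G(d,p)//B3LYP-D3(BJ)/def2-SVP in the gas phase, and with it a -39.8 kcal/mol reaction energy in electronic energy between the separate, relaxed molecules of the two sides at ωB97X-D/6-311+G(d,p)//B3LYP-D3(BJ)/def2-SVP in the gas phase. In electronic energy in the gas phase, the change from B3LYP-D3(BJ)/def2-SVP to ωB97X-D/6-311+G(d,p)//B3LYP-D3(BJ)/def2-SVP raises the barrier, counted from the separated molecules, by 7.1 kcal/mol.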